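`C1CC1[N+:9](=[CH2:2])[O-:1].C[C:5](C)=[N:6]CC#N`

C2-C5 and O1-N6 are the two bonds you have to make here; find their atoms in the reaction as drawn: `C1CC1[N+:9](=[CH2:2])[O-:1].C[C:5](C)=[N:6]CC#N>>C[C:5]1(C)[CH2:2][N:9](C2CC2)[O:1][N:6]1CC#N`. As drawn, from left to right, this step is a 1,3-dipolar cycloaddition of a nitrone to an imine. This way round is one of two ways in which these two partners could add; calculation alone does not settle which way such partners take in an experiment. What do you have on the left? The nitrone `[CH2:2]=[N+:9]([O-:1])C1CC1` has a methylene end, C2, double-bonded to N9, which carries the formal positive charge, a cyclopropyl ring and O1, the atom with the formal negative charge. The imine `C[C:5](C)=[N:6]CC#N` has its double bond between C5 and N6; C5 bears two methyl groups, and N6 bears a cyanomethyl group. What has to give way? As drawn, no bond breaks outright: C2-N9 drops to a single bond, and C5-N6 drops to a single bond. Where do the new bonds go? The methylene carbon C2 joins C5, and O1 joins N6, the imine's nitrogen. The product `C[C:5]1(C)[CH2:2][N:9](C2CC2)[O:1][N:6]1CC#N` has a new five-membered ring, with its oxygen between two nitrogens, and it carries no formal charges. The transition state of this step is exo: the cyanomethyl group on N6 points away from N9, the dipole's middle atom. Barriers from the separated molecules, in electronic energy, in the gas phase, on geometries optimised at B3LYP-D3(BJ)/def2-SVP. At B3LYP-D3(BJ)/def2-SVP this step's barrier is 15.3 kcal/mol, at B3LYP-D3(BJ)/def2-TZVP 22.5 kcal/mol: a move by +7.2 kcal/mol. The 65 steps of its class computed alike show +5.2 kcal/mol in the median for that change, eight of ten between +4.1 kcal/mol and +6.7 kcal/mol: this step lies over the upper end of that span. What to allow for on a next step of this class computed alike: 1.5 kcal/mol around the barrier at B3LYP-D3(BJ)/def2-SVP with the class's median added, as in eight of ten or more of these steps. Taken as it is, this step's barrier at B3LYP-D3(BJ)/def2-SVP misses the one at B3LYP-D3(BJ)/def2-TZVP by 7.2 kcal/mol; the median puts the sum at 20.5 kcal/mol, a distance of 2.0 kcal/mol: outside the allowance. The 65 steps counted do not include this step.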